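The same two starting structures, the diene `Cl/[CH:3]=[CH:1]\[CH:2]=[CH2:4]` and the aldehyde `FC(F)[CH:5]=[O:8]`, enter all four paths, and what differs is how their ends pair up. The diene carries chlorine on C3 and ends in the methylene carbon C4. The aldehyde offers C5, which bears the difluoromethyl group, and O8. Two pairings exist. The ortho paths, with the endo one drawn as `Cl/[CH:3]=[CH:1]\[CH:2]=[CH2:4].FC(F)[CH:5]=[O:8]>>FC(F)[C@H:5]1[C@H:3](Cl)[CH:1]=[CH:2][CH2:4][O:8]1`, form C3-C5 and C4-O8, and the new six-membered ring has chlorine and difluoromethyl on neighbouring carbons. The meta paths, with the exo one drawn as `Cl/[CH:3]=[CH:1]\[CH:2]=[CH2:4].FC(F)[CH:5]=[O:8]>>FC(F)[C@H:5]1[CH2:4][CH:2]=[CH:1][C@@H:3](Cl)[O:8]1`, form C4-C5 and C3-O8, and the chlorine-bearing carbon stands next to the ring oxygen. Each pairing then divides by name into endo and exo, and the products differ in configuration: endo ortho gives `FC(F)[C@@H:5]1[O:8][CH2:4][CH:2]=[CH:1][C@H:3]1Cl`, exo meta `FC(F)[C@H:5]1[CH2:4][CH:2]=[CH:1][C@@H:3](Cl)[O:8]1`, endo meta `FC(F)[C@@H:5]1[CH2:4][CH:2]=[CH:1][C@@H:3](Cl)[O:8]1` and exo ortho `FC(F)[C@@H:5]1[O:8][CH2:4][CH:2]=[CH:1][C@@H:3]1Cl`. On every path C1-C2 rises to a double bond, while C3-C1, C2-C4 and C5-O8 each drop to a single bond.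

To follow these bonds, note that the bond orders are of Wiberg's kind, in the IAO basis and the charges are IAO charges, at B3LYP-D3(BJ)/def2-SVP. At each transition state the reacting atoms form a ring of six atoms. How far have the new bonds come there? For the pairing C3-C5 and C4-O8, the two forming bonds have made 39% of their change in bond order on average at the transition state of the endo ortho path, and the two forming bonds have made 39% of their change in bond order on average at the transition state of the exo ortho path. These two paths show a synchronicity of 0.85 at the transition state of the endo ortho path and a synchronicity of 0.89 at the transition state of the exo ortho path. For the pairing C4-C5 and C3-O8, the two forming bonds have made 37% of their change in bond order on average at the transition state of the exo meta path, and the two forming bonds have made 38% of their change in bond order on average at the transition state of the endo meta path. These two paths show a synchronicity of 0.83 at the transition state of the exo meta path and a synchronicity of 0.80 at the transition state of the endo meta path. Which of the two new bonds has come further on the endo meta path? C4-C5 is further along than C3-O8 at the transition state of the endo meta path. As for the position on the path, the transition state is early in all four paths.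

How high is each barrier? Throughout, unless something else is named, an energy here is an electronic energy at ωB97M-V/def2-TZVP on geometries from B3LYP-D3(BJ)/def2-SVP in the gas phase and a barrier is counted from the separated molecules. The calculation finds a barrier of 25.4 kcal/mol in electronic energy above the separated molecules at ωB97M-V/def2-TZVP//B3LYP-D3(BJ)/def2-SVP in the gas phase on the endo ortho path. Next comes a barrier of 26.3 kcal/mol in electronic energy above the separated molecules at ωB97M-V/def2-TZVP//B3LYP-D3(BJ)/def2-SVP in the gas phase on the exo meta path. Then comes a barrier of 24.8 kcal/mol in electronic energy above the separated molecules at ωB97M-V/def2-TZVP//B3LYP-D3(BJ)/def2-SVP in the gas phase on the endo meta path. The remaining member comes to a barrier of 27.7 kcal/mol in electronic energy above the separated molecules at ωB97M-V/def2-TZVP//B3LYP-D3(BJ)/def2-SVP in the gas phase on the exo ortho path.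

Do the two endo paths part? The barrier in electronic energy above the separated molecules at ωB97M-V/def2-TZVP//B3LYP-D3(BJ)/def2-SVP in the gas phase of the endo meta path and that of the endo ortho path lie 0.6 kcal/mol apart, which counts as about the same. For this pair, the endo meta path and the endo ortho path lie too close to name a winner. Over the whole series, the highest barrier in electronic energy above the separated molecules at ωB97M-V/def2-TZVP//B3LYP-D3(BJ)/def2-SVP in the gas phase in the series is 27.7 kcal/mol, on the exo ortho path, and the series spans a range of 2.9 kcal/mol between the lowest and the highest value of the barrier in electronic energy above the separated molecules at ωB97M-V/def2-TZVP//B3LYP-D3(BJ)/def2-SVP in the gas phase in the series. Does endo or exo make a difference within one pairing? Among the ortho paths, the barrier in electronic energy above the separated molecules at ωB97M-V/def2-TZVP//B3LYP-D3(BJ)/def2-SVP in the gas phase on the exo ortho path, 27.7 kcal/mol, is higher than that on the endo ortho path, 25.4 kcal/mol. Among the meta paths, the barrier in electronic energy above the separated molecules at ωB97M-V/def2-TZVP//B3LYP-D3(BJ)/def2-SVP in the gas phase on the endo meta path, 24.8 kcal/mol, is lower than that on the exo meta path, 26.3 kcal/mol. Across the two pairings, the barrier in electronic energy above the separated molecules at ωB97M-V/def2-TZVP//B3LYP-D3(BJ)/def2-SVP in the gas phase on the endo ortho path, 25.4 kcal/mol, and that on the exo meta path, 26.3 kcal/mol, are about the same.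

Where does charge sit on the diene's two end carbons at these transition states? The endo ortho path shows a charge of -0.16 e on C3 at the transition state of the endo ortho path beside a charge of -0.12 e on C4. The endo meta path shows a charge of -0.29 e on C4 at the transition state of the endo meta path beside a charge of -0.01 e on C3.

Now the reaction energies. In rising order of the reaction energy in electronic energy between the separate, relaxed molecules of the two sides at ωB97M-V/def2-TZVP//B3LYP-D3(BJ)/def2-SVP in the gas phase: the endo meta path, -38.2 kcal/mol; the exo meta path, -33.1 kcal/mol, and the exo ortho path, -32.8 kcal/mol, about the same; the endo ortho path, -31.5 kcal/mol. Does the reaction energy go along with the barrier here? Among the four paths, in two of the three pairs that differ in both, the lower barrier in electronic energy above the separated molecules at ωB97M-V/def2-TZVP//B3LYP-D3(BJ)/def2-SVP in the gas phase goes with the lower reaction energy between the separate, relaxed molecules of the two sides, in the other one with the higher: the two do not go one way together; in one further pair the barrier differs though the reaction energy does not.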